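Start with what the drawing puts on the reacting atoms: `C[C:8]([CH3:1])=[CH:4][N-:2][N+:10]#[C:9]c1cc(F)cc(F)c1>>C[C:8](=[CH2:1])/[CH:4]=[N:2]\[N:10]=[CH:9]\c1cc(F)cc(F)c1`. What does C1 carry? It is a methyl carbon with three hydrogens, H1 among them, and it stands on C8, which bears a second methyl group. C8 is double-bonded to C4, a carbon with one hydrogen, and C4 is bonded to N2, which has the formal negative charge. N2 is joined to N10, which has the formal positive charge, and N10 is triple-bonded to C9. And C9? Its one other partner is an aryl ring with two fluorine atoms, each meta to the ring carbon bonded to C9.

As drawn, from left to right, this step is a [1,6] shift of hydrogen from a methyl group, cis to the dipole on the far carbon of the vinyl group, to the nitrile carbon of an N-vinyl nitrile imine, giving an azine. This shift is one of two rival steps of this nitrile imine, and this calculation does not show it to beat the other, ring closure to a 4H-pyrazole.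

Which atoms make up the reactant's named parts? N2, N10 and C9 form the dipole of the nitrile imine, and C4 and C8 form its vinyl group. C1 and C9 are the two ends of a chain of six atoms: C1, C8, C4, N2, N10, C9. What is new on the product side? H1 passes from C1 to C9: the H1-C1 bond breaks and the H1-C9 bond forms. C9 now has the former H1 beside the aryl ring, and C1, with two hydrogens, is a methylene end. C1-C8 rises to a double bond, C8-C4 drops to a single bond, and C4-N2 rises to a double bond. N10-C9, a triple bond in the reactant, is a double bond in the azine. The product carries no formal charge on N2 or N10. As drawn, C8 and N10 stand cis across C4-N2, and N2 and the aryl ring stand trans across N10-C9.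

Electronic energies in the gas phase are used throughout; both levels are run on one set of geometries, from B3LYP-D3(BJ)/def2-SVP; reaction energies are differences between the reactant and the product, each at its lowest located minimum. This step's reaction energy is -22.8 kcal/mol at M06-2X/def2-TZVP and -27.4 kcal/mol at ωB97M-V/def2-TZVP: the reaction energy shifts by -4.6 kcal/mol. Within the class, over 99 counted steps, the median shift is -3.7 kcal/mol, with eight of ten between -5.1 kcal/mol and -2.9 kcal/mol; among those counted, this step lies inside that span. For a further step in this class, take 3.7 kcal/mol off its reaction energy at M06-2X/def2-TZVP to estimate the one at ωB97M-V/def2-TZVP; 1.4 kcal/mol is the margin, as far as that span reaches from the median; what the margin covers is the shift's spread among the counted steps, not the error of either level. Applied to this step, the rule turns -22.8 kcal/mol into -26.5 kcal/mol (less 3.7 kcal/mol); the value computed at ωB97M-V/def2-TZVP is -27.4 kcal/mol, a gap of 0.9 kcal/mol, inside the margin; without the median shift the two values lie 4.6 kcal/mol apart.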